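`[N-:2]=[N+:5]=[O:8].C/[CH:1]=[CH:3]\C=O>>C[C@H:1]1[O:8][N:5]=[N:2][C@H:3]1C=O`

`[N-:2]=[N+:5]=[O:8].C/[CH:1]=[CH:3]\CC#N>>C[C@H:1]1[O:8][N:5]=[N:2][C@H:3]1CC#N`

As drawn, from left to right, either reaction is a 1,3-dipolar cycloaddition of nitrous oxide to an alkene.

The single change between the two structures is the group on C3: a formyl group in the formyl member, a cyanomethyl group in the cyanomethyl member. C3 gains a bond in the reaction, so the changed group sits directly on a reacting atom. In both members nitrous oxide is the chain N2-N5-O8, with a formal negative charge on N2 and a formal positive charge on N5. The alkene has its double bond between C1 and C3, and C1 carries a methyl group. Two bonds form, O8-C1 and N2-C3. C1-C3 drops to a single bond, and O8-N5 drops to a single bond. As drawn, no bond breaks. Each product is a five-membered ring of C1, O8, N5, N2 and C3, with a double bond between N2 and N5, the methyl group on C1 and the changed group on C3.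

Every barrier below is an electronic energy at B3LYP-D3(BJ)/def2-SVP; the zero of both barriers is the separated molecules; one set of geometries, from the gas phase, serves both media; a gap is called only where it is larger than 1.0 kcal/mol. In the gas phase the calculation gives 23.8 kcal/mol for the formyl member and 22.3 kcal/mol for the cyanomethyl member, a gap of 1.5 kcal/mol with the cyanomethyl member as the lower. The formyl member's barrier stands at 24.1 kcal/mol and the cyanomethyl member's at 22.6 kcal/mol in a conductor-like polarizable continuum model of toluene: the two lie 1.5 kcal/mol apart, and the cyanomethyl member has the lower barrier. The change from the gas phase to the conductor-like model of toluene moves the formyl member's barrier by +0.3 kcal/mol and the cyanomethyl member's by +0.3 kcal/mol; the gap, the cyanomethyl member's barrier less the formyl member's, stays at -1.5 kcal/mol: unchanged to the tenth. Among 214 counted pairs that 201 reactions of the class form, the median size of a barrier's move is 0.2 kcal/mol, that of a gap's move 0.2 kcal/mol; 0.5 kcal/mol or less is the move of eight gaps in ten; counted over the 120 pairs whose gap is called in the gas phase: the same order in the conductor-like model of toluene in 114, the other order in none, too close to call in 6; the count takes in this pair too. With a further pair of the class in view, the gap in the conductor-like model of toluene is usually found within 0.5 kcal/mol of the gap in the gas phase; a barrier's own median move, 0.2 kcal/mol, does not exceed a gap's 0.2 kcal/mol; how true the continuum model is lies outside these numbers. With 0.0 kcal/mol, the move of this pair's gap lies within the allowance of 0.5 kcal/mol; the order of the two holds, with the cyanomethyl member the lower in the gas phase as in the conductor-like model of toluene.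

How often such an estimate holds was counted on some computed cases of the class; for further cases it may hold less often.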